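`N#C[C:7]#[N+:8][O-:2].CO[C:4]1=[CH:5]CCCC1=O`

The bonds to be made and changed are C7-C4, O2-C5, C7-N8, C4-C5 and N8-O2, and all of them stand in this drawing: `N#C[C:7]#[N+:8][O-:2].CO[C:4]1=[CH:5]CCCC1=O>>CO[C@:4]12C(=O)CCC[C@H:5]1[O:2][N:8]=[C:7]2C#N`. As drawn, from left to right, this step is a 1,3-dipolar cycloaddition of a nitrile oxide to an alkene. Start with the left partner, `N#C[C:7]#[N+:8][O-:2]`. It is a short open chain: a cyano group sits on C7, C7 is triple-bonded to N8, and N8 is joined to O2. N8 carries a formal positive charge and O2 a formal negative one. The cyano group is the only thing attached beyond these three reacting atoms, and it stays whole through the step. The other partner, `CO[C:4]1=[CH:5]CCCC1=O`, is a six-membered carbon ring with its double bond between C4 and C5. C4 carries a methoxy group, and its other ring neighbour is the carbon of a ketone group. C5 carries one hydrogen, and three methylene groups in a row lead from it round the ring to that ketone carbon. Two bonds form: C7 bonds to C4, the ring carbon with the methoxy group, and O2 bonds to C5, the ring carbon with the hydrogen. C7-N8 drops to a double bond and C4-C5 drops to a single bond. N8-O2 is drawn as a single bond on both sides. At the saddle point the reacting atoms C7, N8, O2, C5 and C4 form a ring of five atoms. What is new in the product, `CO[C@:4]12C(=O)CCC[C@H:5]1[O:2][N:8]=[C:7]2C#N`, is a five-membered ring holding oxygen and nitrogen, fused to the old carbon ring along C4-C5, with the formal charges gone. C4 now bears C7 beside its methoxy group, and C5 bears O2 beside its hydrogen; both are drawn as stereocentres. The geometries come from B3LYP-D3(BJ)/def2-SVP; the barriers, electronic energies in the gas phase, count from the separated molecules. The barrier of this step: 19.9 kcal/mol at B3LYP/def2-SVP; 10.3 kcal/mol at B3LYP-D3(BJ)/def2-SVP; the move, -9.6 kcal/mol. The class's own record, 1,453 steps computed alike: a median move of -7.7 kcal/mol, eight of ten from -9.1 kcal/mol to -6.3 kcal/mol: this step lies under the lower end of that span. In eight of ten or more of these steps the class's median, added to the barrier at B3LYP/def2-SVP, gave the barrier at B3LYP-D3(BJ)/def2-SVP to within 1.4 kcal/mol: on a next step of the class computed alike allow for that much. For this step the sum is 12.2 kcal/mol and the barrier at B3LYP-D3(BJ)/def2-SVP 10.3 kcal/mol: 1.9 kcal/mol apart, outside the allowance.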